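`COc1cccc([C:5](=[O:9])/[CH:4]=[CH:1]\[O:8][C:6](C)=O)c1>>COc1cccc(/[C:5]([O:9][C:6](C)=O)=[CH:4]/[CH:1]=[O:8])c1`

`C[C:6](=O)[O:8]/[CH:1]=[CH:4]\[C:5](c1ccccn1)=[O:9]>>C[C:6](=O)[O:9]/[C:5](c1ccccn1)=[CH:4]\[CH:1]=[O:8]`

The two reactions drawn here belong to one class: read from left to right, each is a 1,5-shift of an acyl group between the two oxygens of an enol ester of a 1,3-dicarbonyl compound.

Same in both, so noted once: the reacting chain. C5 is a ketone carbon carrying O9. C5 is bonded to C4, C4 and C1 share a double bond, and C1 carries O8. On O8 sits an acetyl group, with C6 as its carbonyl carbon. O9-C6 forms and O8-C6 breaks, so the acetyl group passes from O8 to O9. Along the chain, C5-C4 rises to a double bond, C1-O8 rises to a double bond, O9-C5 drops to a single bond and C4-C1 drops to a single bond.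

The one thing changed is the ring on C5. In the 3-methoxyphenyl member it is a benzene ring with a methoxy group meta to the ring carbon bonded to C5. In the 2-pyridyl member it is a pyridine ring whose nitrogen stands right next to the ring carbon bonded to C5. So the group sits on C5, a carbon in neither O9-C6 nor O8-C6 but bonded directly to O9, the oxygen that receives the acetyl group. Each product has the acetyl group on O9, the ring still on C5, and an aldehyde made of C1 and O8.

Gaps of 1.0 kcal/mol or less are left uncalled; the barriers are given in electronic energy, all of them at B3LYP-D3(BJ)/def2-SVP; no structure is optimised anew in the solvent model: the geometries are the gas-phase ones; either member's barrier starts from the reactant at its lowest located minimum.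

In the gas phase the calculation gives 13.2 kcal/mol for the 3-methoxyphenyl member and 14.4 kcal/mol for the 2-pyridyl member; between the two lies a gap of 1.2 kcal/mol, the 3-methoxyphenyl member being the lower.

In a conductor-like polarizable continuum model of toluene one finds a barrier of 14.0 kcal/mol for the 3-methoxyphenyl member and of 15.1 kcal/mol for the 2-pyridyl member; the gap is 1.1 kcal/mol, and the lower barrier is the 3-methoxyphenyl member's.

The change from the gas phase to the conductor-like model of toluene moves the 3-methoxyphenyl member's barrier by +0.8 kcal/mol and the 2-pyridyl member's by +0.7 kcal/mol; taken as the 2-pyridyl member's barrier less the 3-methoxyphenyl member's, the gap is +1.2 kcal/mol in the gas phase and +1.1 kcal/mol in the conductor-like model of toluene, a move of 0.1 kcal/mol.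

For the 311 pairs counted in this class, which 235 reactions make up, by size, the median move is 0.3 kcal/mol for a barrier and 0.2 kcal/mol for a gap, and eight gaps of ten move by 0.5 kcal/mol or less; where the gap is called in the gas phase, in 175 pairs, the order holds in the conductor-like model of toluene in 158, turns in none and is too close to call in 17; the count takes in this pair too.

When a further pair of the class is taken up, the gap in the conductor-like model of toluene is usually found within 0.5 kcal/mol of the gap in the gas phase; against a gap's 0.2 kcal/mol, a barrier's own median move is 0.3 kcal/mol: more, but not twice as much; how true the continuum model is lies outside these numbers.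

This pair's own move of the gap, 0.1 kcal/mol, lies within the 0.5 kcal/mol that covers eight cases of ten; the pair's order holds: the 3-methoxyphenyl member has the lower barrier in the gas phase and in the conductor-like model of toluene.

How often such an estimate holds was counted on some computed cases of the class; for further cases it may hold less often.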